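Which bonds have to be made and broken to get from the left side to the right side of `C/[N:8]=[C:7](\C)[O:9][C:5](=O)c1cccc([N+](=O)[O-])c1>>C[N:8]([C:7](C)=[O:9])[C:5](=O)c1cccc([N+](=O)[O-])c1`?

The step drawn here, read from left to right, is a Mumm rearrangement.

On the product side N8-C5 is the new bond, and on the reactant side O9-C5 is the bond that is lost. C7-N8 drops to a single bond, and C7-O9 rises to a double bond.

Let us go through the two molecules patiently, atom by atom. The reactant is an open chain in which O9 links two carbons. On one side of O9 stands C7, which carries a methyl group and is doubly bonded to N8; N8 carries a methyl group of its own. On the other side of O9 stands C5, a carbonyl carbon, doubly bonded to an oxygen that bears no label and joined to a benzene ring. That ring has a nitro group in the meta position relative to C5.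

The product is an imide. N8 is bonded to three carbons: its methyl carbon, C7 and C5. C7 carries its methyl group and is doubly bonded to O9, which is a carbonyl oxygen in this molecule, and that makes the group on N8 an acetyl group. C5 passes from O9 to N8, bringing its carbonyl oxygen and its ring along. N8 has two neighbours in the reactant and three in the product, while O9 has two neighbours in the reactant and one in the product.

The geometries come from B3LYP-D3(BJ)/def2-SVP and stay the same at both levels; the comparison is of electronic energies in the gas phase; each reaction energy is taken between the reactant and the product, each at its lowest located minimum. This step's reaction energy is -11.9 kcal/mol at B3LYP/def2-SVP and -14.7 kcal/mol at B3LYP-D3(BJ)/def2-SVP: a shift of -2.8 kcal/mol. In this class, with 147 steps counted, the same change of level shifts the reaction energy by -2.5 kcal/mol in the median, by -3.3 kcal/mol to -1.1 kcal/mol in eight of ten; this step is among those counted and lies inside that span. With a further step of this class in hand, take 2.5 kcal/mol off the value at B3LYP/def2-SVP, and the result estimates its reaction energy at B3LYP-D3(BJ)/def2-SVP, give or take 1.4 kcal/mol, as far as that span reaches from the median; that margin is on the change of level alone. Applied to this step, the rule turns -11.9 kcal/mol into -14.4 kcal/mol (less 2.5 kcal/mol); at B3LYP-D3(BJ)/def2-SVP the calculation gives -14.7 kcal/mol, a gap of 0.3 kcal/mol, inside the margin.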